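Two drawn reactions lie in front of me, and I read the groups first. The acetyl member is `CC(=O)/[CH:3]=[CH:2]/[CH:9]=[CH2:1].c1coc(C[CH:4]=[O:5])c1>>CC(=O)[C@H:3]1[CH:2]=[CH:9][CH2:1][O:5][C@@H:4]1Cc1ccco1`. The hydrogen member is `[CH2:3]=[CH:2][CH:9]=[CH2:1].c1coc(C[CH:4]=[O:5])c1>>c1coc(C[C@H:4]2[CH2:3][CH:2]=[CH:9][CH2:1][O:5]2)c1`. C4 is the aldehyde carbon, and in both it carries a methylene joined to a furan ring. O5 is the aldehyde oxygen. C1 is a methylene end of the diene in both. C3 is the other end, and it is the one place that differs. In the hydrogen member C3 is a bare methylene end. In the acetyl member the acetyl group stands directly on C3, an atom that gains a bond.

I commit to the bonds now. Two bonds form: C3-C4 and C1-O5. C4-O5 drops to a single bond. C2-C9 rises to a double bond. C3-C2 and C9-C1 drop to single bonds. I count six atoms in the new ring.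

From the structures one would expect an acetyl group to pull electron density out of the diene. The forecaster mistakenly reasoned that this pull would be strongest at the carbon that must bond to C4, whereas the conjugated acetyl group draws π density mainly from C2 and C1. The forecaster expected conjugation between the acetyl group and the diene to be partly lost at the transition state. The forecaster concluded that the acetyl member would have the higher barrier by more than a marginal amount.

Unless something else is named, an energy here is an electronic energy at ωB97M-V/def2-TZVP on geometries from B3LYP-D3(BJ)/def2-SVP in the gas phase and a barrier is counted from the separated molecules. The members are compared by their exo transition states, and the endo ones are left out. The blind forecast that the hydrogen member would have the lower barrier does not hold: the barrier in electronic energy above the separated molecules at ωB97M-V/def2-TZVP//B3LYP-D3(BJ)/def2-SVP in the gas phase for the hydrogen member, 24.7 kcal/mol, is higher than that for the acetyl member, 23.3 kcal/mol. As for the size, the blind forecast of 3.0 kcal/mol for the gap by which the hydrogen member would lie below the other, both barriers taken in electronic energy above the separated molecules at ωB97M-V/def2-TZVP//B3LYP-D3(BJ)/def2-SVP in the gas phase, came out 4.4 kcal/mol too large. Set side by side, the barrier in electronic energy above the separated molecules at ωB97M-V/def2-TZVP//B3LYP-D3(BJ)/def2-SVP in the gas phase of the acetyl member lies 1.4 kcal/mol below that of the hydrogen member.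

I go to the transition states now. The bond orders are of Wiberg's kind, in the IAO basis, at B3LYP-D3(BJ)/def2-SVP. The acetyl group stands on C3. The bond I ask about now is C3-C4. C3-C4 at the transition state of the hydrogen member, 2.05 Å, is shorter than that bond at the transition state of the acetyl member, 2.12 Å. In bond order, the share of its change in bond order that C3-C4 has made at the transition state of the hydrogen member, 47%, and that at the transition state of the acetyl member, 44%, are about the same.

I move to the other new bond, C1-O5. C1-O5 at the transition state of the acetyl member, 1.95 Å, is shorter than that bond at the transition state of the hydrogen member, 2.05 Å. I take its bond order one member at a time. C1-O5 has covered 36% of the way to its product bond order at the transition state of the hydrogen member; C1-O5 has covered 41% of the way to its product bond order at the transition state of the acetyl member.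

Where does the transition state sit on the path? The transition state is central in both members. Where does the step end? The reaction energy in electronic energy between the separate, relaxed molecules of the two sides at ωB97M-V/def2-TZVP//B3LYP-D3(BJ)/def2-SVP in the gas phase for the hydrogen member, -29.4 kcal/mol, is lower than that for the acetyl member, -26.5 kcal/mol.

I check a second pair of barriers. The barrier in electronic energy above the separated molecules at B3LYP-D3(BJ)/def2-SVP in the gas phase for the acetyl member, 18.1 kcal/mol, is lower than that for the hydrogen member, 19.4 kcal/mol.

Which distance at the transition state goes with the barrier in this pair?

In this pair the lower barrier in electronic energy above the separated molecules at ωB97M-V/def2-TZVP//B3LYP-D3(BJ)/def2-SVP in the gas phase goes with the shorter C1-O5 distance at the transition state.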